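`CC[C:10]1=[C:3](C)[C@H:1]2[N:2]=[N:9][C@:7]1(C)[N:11]=[N:5]2>>CC[c:10]1[c:7](C)[n:9][n:2][cH:1][c:3]1C.[N:5]#[N:11]`

`C[C@@:7]12[N:9]=[N:2][C@@H:1]([N:5]=[N:11]1)[C:3](C)=[C:10]2Br>>C[c:7]1[n:9][n:2][cH:1][c:3](C)[c:10]1Br.[N:5]#[N:11]`

Taken from left to right as drawn, the one reaction is a retro-Diels-Alder loss of dinitrogen from the bicyclic adduct of an azine and an alkyne and so is the other.

The skeleton is the same in the ethyl member and the bromo member. On the left-hand side stands one bicyclic molecule whose bridgeheads are C1, carrying a hydrogen, and C7, carrying a methyl group. Three bridges of two atoms join them: N2 and N9, N5 and N11, C3 and C10, each pair drawn with a double bond. On the right-hand side stand two molecules: dinitrogen, made of N5 and N11, and a six-membered ring of four carbons and two nitrogens, with the atoms C1, N2, N9, C7, C10 and C3. Two bonds are gone on that side: C7-N11 and N5-C1 break. N11-N5 rises to a triple bond. C7-N9, C7-C10, C1-N2 and C1-C3, drawn single on the left, gain double-bond character in the ring. No two atoms apart on the left are joined on the right. The one group that changes sits on C10: an ethyl group in the ethyl member, a bromine atom in the bromo member. On the left C10 is a bridge carbon bonded to C7, so the group stands next to an atom with a breaking bond, and C3 lies between it and C1. On the right the group sits on the ring carbon C10, between C7 and C3.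

One definition serves both members: right-hand side less left-hand side, taken between the separate, relaxed molecules of the two sides; a difference of 1.0 kcal/mol or less is too close to call; above that, the lower reaction energy is the more negative or less positive one; structures are not part of the comparison: reactants and products are those of B3LYP-D3(BJ)/def2-SVP, and so are the harmonic frequencies; the level B3LYP-D3(BJ)/def2-SVP and the gas phase are common to the four reaction energies; a molecule's zero-point-corrected energy takes in, beside the electronic energy, the energy that its harmonic vibrations keep at absolute zero.

For the reaction energy in electronic energy the calculation returns -59.0 kcal/mol for the ethyl member and -60.9 kcal/mol for the bromo member, so that the bromo member lies 1.9 kcal/mol lower.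

The reaction energies in the zero-point-corrected energy are -61.2 kcal/mol (the ethyl member) and -63.3 kcal/mol (the bromo member): the bromo member is lower in reaction energy by 2.1 kcal/mol.

The difference, the bromo member's reaction energy less the ethyl member's, is what a formal exchange would cost or give: the bromo member's reaction forwards together with the ethyl member's backwards.

On going from electronic energy to the zero-point-corrected energy the reaction energy of the ethyl member shifts by -2.2 kcal/mol, the one of the bromo member by -2.4 kcal/mol; with its sign, the difference is -1.9 kcal/mol before and -2.1 kcal/mol after the change, 0.2 kcal/mol apart.

From 35 reactions of this class 48 pairs were formed and counted: by size, reaction energies shift by 2.4 kcal/mol in the median and differences change by 0.1 kcal/mol; eight in ten differences change by no more than 0.2 kcal/mol; for the 26 pairs that can be ranked in electronic energy, the ranking in the zero-point-corrected energy is the same in 25, reversed in none and too close to call in 1; this pair is part of that count.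

If a further pair from the class is to be judged, carry the difference in electronic energy over unchanged; eight times out of ten the difference in the zero-point-corrected energy lies within 0.2 kcal/mol of that; the lower member stays the lower in 25 of 26 pairs that can be ranked; the 0.1 kcal/mol of a difference compares with 2.4 kcal/mol for a reaction energy on its own: at least double; agreement between the two settings is counted; the accuracy of the harmonic treatment is a separate matter.

This pair's own difference changes by 0.2 kcal/mol between the two settings, within the rule's 0.2 kcal/mol; in electronic energy as in the zero-point-corrected energy, the lower reaction energy belongs to the bromo member.

How often such an estimate holds was counted on some computed cases of the class; for further cases it may hold less often.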